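The heavy atoms of the bonds to be made and broken carry their labels in the reaction as drawn, `C[CH2:5][OH:6].C[C:3](CC1OCCO1)=[O:8]>>C[CH:5]=[O:6].C[C@@H:3](CC1OCCO1)[OH:8]`.

As drawn, from left to right, this step is an uncatalysed transfer of two hydrogens from an alcohol to a carbonyl group.

Ethanol, `C[CH2:5][OH:6]`, is the source of both hydrogens: H5 stands on C5 and H6 on O6. H5-C5 breaks and O6-H6 breaks. The ketone `C[C:3](=[O:8])CC1OCCO1` receives them at its carbonyl group, where H5-C3 forms at the carbon and H6-O8 forms at the oxygen. C5 bears a methyl group and one other hydrogen beside H5 and O6. C3 bears a methyl group on one side and, on the other, a methylene group joined to a ring carbon that lies between two oxygens, in a five-membered ring of three carbons and two oxygens. C5-O6 rises to a double bond, giving acetaldehyde, `C[CH:5]=[O:6]`. C3-O8 drops to a single bond, giving the alcohol `C[C@H:3]([OH:8])CC1OCCO1`. In this alcohol C3 bears four different groups, the former H5, the hydroxyl group, the methyl group and the methylene group, and it is drawn with one configuration.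

As its zero a barrier has the separated molecules; every barrier here is an electronic energy at B3LYP-D3(BJ)/def2-SVP; the structures are the gas-phase ones throughout, and a solvent model is laid on them in single-point calculations.

For this step a barrier of 23.5 kcal/mol in a conductor-like polarizable continuum model of acetonitrile stands beside one of 22.9 kcal/mol in the SMD (solvation model based on density) continuum model of acetonitrile, a shift of -0.6 kcal/mol with the change of model.

Across the 249 steps counted in this class, the same change of model shifts the barrier by -0.8 kcal/mol in the median, and by -1.0 kcal/mol to -0.5 kcal/mol in eight of ten; this step, itself counted, lies within that span.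

When a further step of the class is taken up, to get the barrier in the SMD model of acetonitrile, take 0.8 kcal/mol off the one in the conductor-like model of acetonitrile, the margin being 0.3 kcal/mol, the span's greatest distance from the median; no error of a continuum model is in that margin, only the spread of the shift.

Taking this step as the case, 23.5 kcal/mol less 0.8 kcal/mol is 22.7 kcal/mol; in the SMD model of acetonitrile the calculation finds 22.9 kcal/mol, so that 0.2 kcal/mol lies between the two, inside the margin; without the 0.8 kcal/mol of the rule the gap is 0.6 kcal/mol. On the same geometries the more reliable ωB97M-V/def2-TZVP puts this step's gas-phase barrier 8.8 kcal/mol higher than B3LYP-D3(BJ)/def2-SVP does.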